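`Fc1ccc([C@H:7]2[CH:2]=[CH:6][S:3]2)cc1>>Fc1ccc(/[CH:7]=[CH:2]/[CH:6]=[S:3])cc1`

`CC(C)(C)O[C@H:7]1[CH:2]=[CH:6][S:3]1>>CC(C)(C)O/[CH:7]=[CH:2]/[CH:6]=[S:3]`

The two reactions drawn here belong to one class: read from left to right, each is a four-electron ring opening of a 2H-thiete.

What stays the same in both reactions is the ring and what happens to it. Each starting molecule is a four-membered ring of one sulfur and three carbons, holding one carbon-carbon double bond. In the labelled drawings the ring runs C7, C2, C6, S3 and back to C7, with the double bond at C6-C2. C7 is the saturated ring carbon, bonded to sulfur, to C2, to one hydrogen and to the substituent, and it is the stereocentre of the molecule. The one bond that breaks is S3-C7, and no new pair of atoms is joined. The bond types along the chain change in the same step: C6-C2 drops to a single bond, S3-C6 rises to a double bond, and C2-C7 rises to a double bond.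

The one change from member to member is the group on C7, which sits directly on an atom of the breaking bond. The 4-fluorophenyl member carries a benzene ring there, attached through a ring carbon, with fluorine para to that carbon. The tert-butoxy member carries an oxygen there, and that oxygen bears a tert-butyl group. Each product is an open chain with a thioaldehyde at the S3-C6 end and a carbon-carbon double bond at C2-C7, drawn trans, with the group on C7.

The two barriers have the same kind of zero: the reactant at its lowest located minimum; the geometries come from B3LYP-D3(BJ)/def2-SVP for both levels; two barriers that lie 1.0 kcal/mol or less apart count as too close to call; the barriers are given in electronic energy, in the gas phase.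

The 4-fluorophenyl member comes to a barrier of 14.0 kcal/mol at B3LYP-D3(BJ)/def2-SVP, the tert-butoxy member to one of 6.4 kcal/mol; the tert-butoxy member's is the lower by 7.6 kcal/mol.

At B3LYP-D3(BJ)/def2-TZVP one finds a barrier of 13.7 kcal/mol for the 4-fluorophenyl member and of 6.5 kcal/mol for the tert-butoxy member: the two lie 7.2 kcal/mol apart, and the tert-butoxy member has the lower barrier.

Going from B3LYP-D3(BJ)/def2-SVP to B3LYP-D3(BJ)/def2-TZVP, the barrier of the 4-fluorophenyl member moves by -0.3 kcal/mol, that of the tert-butoxy member by +0.1 kcal/mol; the gap between the two, counted as the tert-butoxy member's barrier less the 4-fluorophenyl member's, changes from -7.6 kcal/mol to -7.2 kcal/mol, by 0.4 kcal/mol.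

Among 114 counted pairs that 91 reactions of the class form, the median size of a barrier's move is 0.2 kcal/mol, that of a gap's move 0.3 kcal/mol; 0.6 kcal/mol or less is the move of eight gaps in ten; among the 72 pairs with a called gap at B3LYP-D3(BJ)/def2-SVP the order is the same at B3LYP-D3(BJ)/def2-TZVP for 66, the other way round for none and too close to call for 6; the count takes in this pair too.

For a further pair of this class, what the gap is at B3LYP-D3(BJ)/def2-SVP serves as the estimate at B3LYP-D3(BJ)/def2-TZVP, and eight of ten stay within 0.6 kcal/mol of that; a barrier by itself moves by 0.2 kcal/mol in the median, no further than a gap (0.3 kcal/mol); none of these numbers says how accurate either level is.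

The gap of this pair moves by 0.4 kcal/mol, which lies within the 0.6 kcal/mol that covers eight cases of ten; and the order stands: the lower barrier is the tert-butoxy member's at B3LYP-D3(BJ)/def2-SVP and at B3LYP-D3(BJ)/def2-TZVP.

How often such an estimate holds was counted on some computed cases of the class; for further cases it may hold less often.

With the geometries unchanged, a better level, ωB97M-V/def2-TZVP, gives barriers of 21.6 kcal/mol for the 4-fluorophenyl member and 11.5 kcal/mol for the tert-butoxy member.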